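`CC(C)(C)/[CH:4]=[N+:6](/C)[O-:1].FC(F)(F)[CH:5]=[CH2:7]`

What does exchanging the methyl group on C5 for a trifluoromethyl group do to this cycloaddition? The nitrone `CC(C)(C)/[CH:4]=[N+:6](/C)[O-:1]` serves both members: C4 bears a tert-butyl group, and N6 bears a methyl group and is joined to C4 and O1. Its partner is `FC(F)(F)[CH:5]=[CH2:7]` in the trifluoromethyl member and `C[CH:5]=[CH2:7]` in the methyl member; in each alkene, C5 holds the varied group and C7 is the methylene end. The trifluoromethyl reaction is drawn as `CC(C)(C)/[CH:4]=[N+:6](/C)[O-:1].FC(F)(F)[CH:5]=[CH2:7]>>CC(C)(C)[C@H:4]1[N:6](C)[O:1][CH2:7][C@H:5]1C(F)(F)F`. Two bonds form, C4-C5 and O1-C7, and C4-N6 and C5-C7 each drop to a single bond. The new ring holds O1, N6, C4, C5 and C7. The varied group stands directly on an atom of a new bond, and in the product it sits on the ring atom next to the one carrying the tert-butyl group.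

The forecaster reasoned that the main frontier interaction would run from the filled orbital of the nitrone into the empty orbital of the alkene. A methyl group on the alkene should raise its orbitals and weaken that interaction. A trifluoromethyl group should pull electron density from the double bond and lower the empty orbital, which would strengthen the interaction. The forecaster judged that this electronic gain would outweigh the extra size of the trifluoromethyl group. It expected the trifluoromethyl member to have the lower barrier of the two, and it guessed how wide the gap would be.

Unless something else is named, an energy here is an electronic energy at ωB97M-V/def2-TZVP on geometries from B3LYP-D3(BJ)/def2-SVP in the gas phase and a barrier is counted from the separated molecules. The members are compared by their exo transition states, and the endo ones are left out. On the ordering of the two barriers, the blind forecast that the trifluoromethyl member would have the lower barrier holds: the barrier in electronic energy above the separated molecules at ωB97M-V/def2-TZVP//B3LYP-D3(BJ)/def2-SVP in the gas phase for the methyl member, 24.3 kcal/mol, is higher than that for the trifluoromethyl member, 19.3 kcal/mol. The blind forecast of 3.0 kcal/mol for the gap by which the trifluoromethyl member would lie below the other, both barriers taken in electronic energy above the separated molecules at ωB97M-V/def2-TZVP//B3LYP-D3(BJ)/def2-SVP in the gas phase, came out 2.0 kcal/mol too small, which counts as a hit. Between the two members, the barrier in electronic energy above the separated molecules at ωB97M-V/def2-TZVP//B3LYP-D3(BJ)/def2-SVP in the gas phase of the trifluoromethyl member lies 5.0 kcal/mol below that of the methyl member.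

The two transition states come next, each with its own bonds. Charges are IAO charges and bond orders are Wiberg bond orders in the IAO basis, at B3LYP-D3(BJ)/def2-SVP. The transition state is early in both members. The varied group stands on C5. The bond to look at next is C4-C5, the one that reaches that atom. C4-C5 stands at 41% of its change in bond order at the transition state of the methyl member, and C4-C5 stands at 36% of its change in bond order at the transition state of the trifluoromethyl member. At the methylene end of the alkene the bond is O1-C7, and the share of its change in bond order that O1-C7 has made at the transition state of the methyl member, 38%, and that at the transition state of the trifluoromethyl member, 42%, are about the same. Within the methyl member, at the transition state of the methyl member, C4-C5 and O1-C7 are about equally far along.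

The charges on the alkene carbons come next. At the atom that holds the varied group, the charge on C5 at the transition state of the trifluoromethyl member, -0.27 e, is more negative than that at the transition state of the methyl member, -0.17 e. At the methylene end, the charge on C7 at the transition state of the methyl member, -0.22 e, is more negative than that at the transition state of the trifluoromethyl member, -0.19 e. For the two ends of the nitrone, the methyl member carries -0.04 e on C4 at the transition state of the methyl member and -0.43 e on O1. The trifluoromethyl member carries -0.02 e on C4 at the transition state of the trifluoromethyl member and -0.41 e on O1.

Where the step ends, the reaction energy in electronic energy between the separate, relaxed molecules of the two sides at ωB97M-V/def2-TZVP//B3LYP-D3(BJ)/def2-SVP in the gas phase for the trifluoromethyl member, -28.2 kcal/mol, is lower than that for the methyl member, -26.8 kcal/mol. The barrier in electronic energy above the separated molecules at B3LYP-D3(BJ)/def2-SVP in the gas phase for the methyl member, 18.5 kcal/mol, is higher than that for the trifluoromethyl member, 12.6 kcal/mol.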